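Question: in the step `c1ccc(O[C@@H:5]([C:1]#[CH:2])[O:4][CH:7]=[CH2:8])cc1>>c1ccc(O[CH:5]=[C:1]=[CH:2][CH2:8][CH:7]=[O:4])cc1`, which bonds must be made and broken, what sits at the reacting atoms, and what barrier does the calculation give?

The bond to be made is C8-C2, and the bond to be broken is O4-C5. The step drawn here, read from left to right, is a propargyl Claisen-type [3,3]-sigmatropic rearrangement to an allene.

In the reactant `[CH:2]#[C:1][C@@H:5]([O:4][CH:7]=[CH2:8])Oc1ccccc1`, the carbon C5 carries four substituents as drawn: a hydrogen, a phenoxy group, the ethynyl group made of C1 and C2, and the oxygen O4. C5 is drawn as a stereocentre. O4 links C5 to a vinyl group, whose inner carbon is C7 and whose terminal methylene carbon is C8. C2 is the alkyne end and bears one hydrogen. The six reacting atoms run C2, C1, C5, O4, C7, C8 as an open chain, with a triple bond at one end and a double bond at the other. The new bond joins the two ends of that chain, and at the saddle point the reacting atoms form a ring of six atoms.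

Four further bonds change their order on the way to the product `[O:4]=[CH:7][CH2:8][CH:2]=[C:1]=[CH:5]Oc1ccccc1`. C7-O4 rises to a double bond, and C7 is now an aldehyde carbon bearing one hydrogen. C8-C7 drops to a single bond, and C8 is now a methylene carbon between C7 and C2. C5-C1 rises to a double bond and C1-C2 drops to a double bond, so C5, C1 and C2 are the allene. C5 still bears its hydrogen and its phenoxy group, and it has no stereo mark in the product as drawn.

The geometries come from B3LYP-D3(BJ)/def2-SVP; the barriers, electronic energies in the gas phase, count from the reactant at its lowest located minimum. +6.1 kcal/mol: by so much this step's barrier moves from B3LYP-D3(BJ)/def2-SVP, 26.6 kcal/mol, to ωB97M-V/def2-TZVP, 32.7 kcal/mol. Eight of ten of the 112 steps of its class computed alike show a move between +4.0 kcal/mol and +6.5 kcal/mol, with a median of +4.7 kcal/mol: this step lies inside that span. In eight of ten or more of these steps the class's median, added to the barrier at B3LYP-D3(BJ)/def2-SVP, gave the barrier at ωB97M-V/def2-TZVP to within 1.8 kcal/mol: on a next step of the class computed alike allow for that much. Held against this step: the sum, 31.3 kcal/mol, lies 1.4 kcal/mol from the barrier at ωB97M-V/def2-TZVP, 32.7 kcal/mol: inside the allowance.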